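The bonds to be made and broken in `C[C:7]#[N+:1][N-:2][C:10]1=[C:8]([CH3:6])CCCC1>>C/[CH:7]=[N:1]/[N:2]=[C:10]1/CCCC[C:8]1=[CH2:6]` are H6-C7, which forms, and H6-C6, which breaks. The step drawn here, read from left to right, is a [1,6] shift of hydrogen from a methyl group, cis to the dipole on the far carbon of the vinyl group, to the nitrile carbon of an N-vinyl nitrile imine, giving an azine. This shift is one of two rival steps of this nitrile imine, and this calculation does not show it to beat the other, ring closure to a 4H-pyrazole. The nitrile imine carries a methyl group on C7, and C7 is triple-bonded to N1, which bears the formal positive charge. N1 is singly bonded to N2, which bears the formal negative charge. N2 is attached to C10, a member of a six-membered carbocycle in which C10 and C8 share a double bond and four methylene groups complete the ring. C8 carries the methyl carbon C6, and H6 is one of its three hydrogens. H6 passes from C6 to C7. In the azine, C7 holds the former H6 and its methyl group, and N1-C7 is drawn double. C10-N2 rises to a double bond, C8-C10 drops to a single bond, and C6-C8 rises to a double bond, which leaves C6 as an exocyclic methylene on C8. The product carries no formal charges. The barriers told here are electronic energies, all at B3LYP-D3(BJ)/def2-SVP; a barrier is counted from the reactant at its lowest located minimum; nothing was optimised in a solvent model: the gas-phase geometries are kept, and the energy in such a model is computed on them as they are. In the gas phase this step's barrier is 25.0 kcal/mol; in a conductor-like polarizable continuum model of toluene it is 24.7 kcal/mol; the shift with the change of medium is -0.3 kcal/mol. In the class as counted, 99 steps, a median shift of -0.3 kcal/mol is found, and a span of -0.5 kcal/mol to -0.1 kcal/mol for eight of ten; this step, itself counted, lies within that span. Should a further step of the class come up, take 0.3 kcal/mol off its barrier in the gas phase to estimate the one in the conductor-like model of toluene, the margin being 0.2 kcal/mol, the farthest that the span runs from its median; the margin is on the shift alone, not on how true the continuum model is; at 0.2 kcal/mol the margin is over half of the median's 0.3 kcal/mol: the rule says which way the barrier shifts rather than how far. For the step at hand, 25.0 kcal/mol less 0.3 kcal/mol gives 24.7 kcal/mol, the very value computed in the conductor-like model of toluene, to the tenth; the barrier in the gas phase, left as it is, lies 0.3 kcal/mol from the value computed in the conductor-like model of toluene.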